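The bonds that have to be made and broken are named by the atom labels of the reaction as drawn: `O=c1o[cH:3][c:9](C(F)(F)F)[cH:7][cH:8]1.CS[C:6]#[C:1]C>>CS[C:6]1=[C:1](C)[C@H:3]2OC(=O)[C@@H:8]1[CH:7]=[C:9]2C(F)(F)F`. The step drawn here, read from left to right, is a Diels-Alder reaction of a 2-pyrone with an alkyne. The pyrone `O=c1[cH:8][cH:7][c:9](C(F)(F)F)[cH:3]o1` is a six-membered ring of five carbons and one oxygen, with a carbonyl group on one of the ring carbons. Written with localised bonds, it has double bonds at C9-C3 and C8-C7, joined by the single bond C7-C9. C3 stands next to the ring oxygen, and C8 stands next to the carbonyl carbon. A trifluoromethyl group sits on C9, while C3, C7 and C8 each carry one hydrogen. The alkyne `C[C:1]#[C:6]SC` has its triple bond at C6-C1, with a methylthio group on C6 and a methyl group on C1. Two new bonds form, C8-C6 and C3-C1: the methylthio-bearing C6 is joined to C8, and the methyl-bearing C1 is joined to C3. No bond between two atoms is lost outright. The change elsewhere is one of drawn bond order: C9-C3 drops to a single bond, C8-C7 drops to a single bond, C7-C9 rises to a double bond, and C6-C1 goes from triple to double. The product `CS[C:6]1=[C:1](C)[C@H:3]2OC(=O)[C@@H:8]1[CH:7]=[C:9]2C(F)(F)F` is one bicyclic molecule with C3 and C8 as its bridgeheads, each a stereocentre as drawn, linked by three bridges of two atoms each. The class is one in which two molecules become one; both reaction energies are taken between the separate, relaxed molecules of the two sides, the reactant side's energy being taken off the product side's; a single level serves throughout, B3LYP-D3(BJ)/def2-SVP in the gas phase, for geometries and harmonic frequencies too; each species counts as an ideal gas at 1 atm, 298.15 K. The electronic reaction energy of this step, -39.2 kcal/mol, becomes -19.9 kcal/mol in free energy: the correction amounts to +19.3 kcal/mol. By itself the entropy term is +16.5 kcal/mol: of two molecules' translation and rotation only one molecule's is left in the product; beside the entropy term stands +2.8 kcal/mol of zero-point energy and thermal enthalpy. Over all 22,021 computed steps in which two molecules become one, whatever their class, none larger than 28 non-hydrogen atoms, the corrections centre on a median of +18.1 kcal/mol, with four in five between +16.1 kcal/mol and +19.7 kcal/mol; without a class to go by, the estimate is the electronic reaction energy plus 18.1 kcal/mol, give or take 2.0 kcal/mol. The margin is too narrow for some kinds of joining, though, whose correction is only about 15 kcal/mol. In this one class 389 steps are counted: median correction +18.1 kcal/mol, four fifths of them between +16.6 kcal/mol and +18.9 kcal/mol; the step told here stands over that range. To estimate the reaction energy in free energy of a further step of this class, add 18.1 kcal/mol to its electronic reaction energy and allow 1.5 kcal/mol, that range's farthest reach from its median; what the margin covers is the correction's spread, not the error of a reaction energy. On this step the coarser rule gives -21.1 kcal/mol against -19.9 kcal/mol computed: 1.2 kcal/mol apart, inside the coarser rule's margin of 2.0 kcal/mol. By the class's median, -39.2 kcal/mol plus 18.1 kcal/mol, the estimate for this step is -21.1 kcal/mol: a gap of 1.2 kcal/mol to the computed -19.9 kcal/mol, inside the class's margin of 1.5 kcal/mol; of the two rules neither lands nearer; since the class's margin is the longer side of the class's range, a step beyond the end nearer the median can still lie inside that margin.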